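In `N#Cc1cccc([C@@H:6]([CH:8]=[CH2:5])[S:4][C:3]#[N:1])c1`, C6 is a saturated stereocentre that bears a hydrogen, an aryl ring with a cyano group in the meta position, the vinyl group of C8 and C5, and the sulfur S4. S4 is in turn joined to C3, and C3 carries N1 through a triple bond. C5 is a terminal methylene carbon, three atoms along the chain from S4, and N1 stands at the far end of the thiocyanate group. The step as drawn is `N#Cc1cccc([C@@H:6]([CH:8]=[CH2:5])[S:4][C:3]#[N:1])c1>>N#Cc1cccc(/[CH:6]=[CH:8]/[CH2:5][N:1]=[C:3]=[S:4])c1`.

Reading across the arrow, the new bond N1-C5 forms and S4-C6 breaks. C8-C5 drops to a single bond, while C6-C8 and C3-S4 each rise to a double bond. N1-C3, a triple bond in the reactant, is a double bond in the product as drawn. The aryl ring and its cyano group stay unchanged, and C6 is no longer a stereocentre in the product. The step drawn here, read from left to right, is a [3,3]-sigmatropic rearrangement of an allylic cyanate or thiocyanate to an isocyanate or isothiocyanate. At the saddle point the reacting atoms form a ring of six atoms: N1, C3, S4, C6, C8 and C5.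

How high does the saddle point lie above the reactant, and how far does that number differ from one level to another? What does the reaction energy come to at each level? The saddle point and the minima on both sides were optimised at B3LYP-D3(BJ)/def2-SVP, and each of the other levels is a single point on those geometries. For the energies below, the level here is B3LYP-D3(BJ)/def2-SVP in the gas phase and the kind of energy electronic energy, save where another is named; a barrier is measured from the reactant at its lowest located minimum.

The levels whose names begin like that of the geometry's own level come first. In the first case, going from B3LYP-D3(BJ)/def2-SVP to B3LYP/6-31G(d)//B3LYP-D3(BJ)/def2-SVP, in electronic energy in the gas phase, moves the barrier, counted from the reactant at its lowest located minimum, by 0.9 kcal/mol, which counts as about the same. In the second, going from B3LYP-D3(BJ)/def2-SVP to B3LYP-D3(BJ)/def2-TZVP//B3LYP-D3(BJ)/def2-SVP, in electronic energy in the gas phase, moves the barrier, counted from the reactant at its lowest located minimum, by 0.7 kcal/mol, which counts as about the same. Three levels with other names remain. Beginning with the first of these, going from B3LYP-D3(BJ)/def2-SVP to PBE0-D3(BJ)/def2-TZVP//B3LYP-D3(BJ)/def2-SVP, in electronic energy in the gas phase, raises the barrier, counted from the reactant at its lowest located minimum, by 4.2 kcal/mol. For the second, going from B3LYP-D3(BJ)/def2-SVP to ωB97M-V/def2-TZVP//B3LYP-D3(BJ)/def2-SVP, in electronic energy in the gas phase, raises the barrier, counted from the reactant at its lowest located minimum, by 10.0 kcal/mol. For the third, going from B3LYP-D3(BJ)/def2-SVP to ωB97X-D/def2-SVP//B3LYP-D3(BJ)/def2-SVP, in electronic energy in the gas phase, raises the barrier, counted from the reactant at its lowest located minimum, by 8.2 kcal/mol.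

Now the barriers themselves, level by level. On the geometries optimised at B3LYP-D3(BJ)/def2-SVP, the saddle point's and those of the minima on both sides, the barrier in electronic energy above the reactant at its lowest located minimum in the gas phase comes to 12.5 kcal/mol at B3LYP-D3(BJ)/def2-SVP, 11.6 kcal/mol at B3LYP/6-31G(d), 13.2 kcal/mol at B3LYP-D3(BJ)/def2-TZVP, 16.7 kcal/mol at PBE0-D3(BJ)/def2-TZVP, 22.5 kcal/mol at ωB97M-V/def2-TZVP and 20.7 kcal/mol at ωB97X-D/def2-SVP.

The reaction energies come in the same order, with the geometry's own level at the head. The step has a reaction energy of -17.7 kcal/mol between the reactant and the product, each at its lowest located minimum, in electronic energy at B3LYP-D3(BJ)/def2-SVP in the gas phase. The single points then give a reaction energy of -18.7 kcal/mol between the reactant and the product, each at its lowest located minimum, in electronic energy at B3LYP/6-31G(d)//B3LYP-D3(BJ)/def2-SVP in the gas phase. Next stands a reaction energy of -12.6 kcal/mol between the reactant and the product, each at its lowest located minimum, in electronic energy at B3LYP-D3(BJ)/def2-TZVP//B3LYP-D3(BJ)/def2-SVP in the gas phase. After it comes a reaction energy of -14.4 kcal/mol between the reactant and the product, each at its lowest located minimum, in electronic energy at PBE0-D3(BJ)/def2-TZVP//B3LYP-D3(BJ)/def2-SVP in the gas phase. Then comes a reaction energy of -8.7 kcal/mol between the reactant and the product, each at its lowest located minimum, in electronic energy at ωB97M-V/def2-TZVP//B3LYP-D3(BJ)/def2-SVP in the gas phase. The final level gives a reaction energy of -17.6 kcal/mol between the reactant and the product, each at its lowest located minimum, in electronic energy at ωB97X-D/def2-SVP//B3LYP-D3(BJ)/def2-SVP in the gas phase.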